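I start from the bonds in `C[C@:1]12[N:4]=[N:2][C@H:10]([N:11]=[N:3]1)[C:6](CO)=[CH:8]2>>C[c:1]1[n:4][n:2][cH:10][c:6](CO)[cH:8]1.[N:11]#[N:3]`. Two bonds have to break: C1-N3 and N11-C10. No bond has to be made between atoms that stand apart.

I look at the left side. C1 and C10 are bridgeheads, and three bridges of two atoms each run between them: N4 and N2, N3 and N11, C8 and C6. C1 carries the methyl group. C6 carries the hydroxymethyl group. C10 carries a hydrogen. Cutting C1-N3 and N11-C10 takes one bridge away. That bridge leaves as dinitrogen, and N3-N11 rises to a triple bond. The other two bridges stay joined at C1 and C10, so a six-membered ring of C1, N4, N2, C10, C6 and C8 remains. In that ring C1-N4 gains double-bond character, and so do C1-C8, C10-N2 and C10-C6. N2-N4 gives up double-bond character, and so does C6-C8.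

The step drawn here, read from left to right, is a retro-Diels-Alder loss of dinitrogen from the bicyclic adduct of an azine and an alkyne.

The atoms are settled. Now I want numbers for the climb. The saddle point and the minima on both sides were optimised at B3LYP-D3(BJ)/def2-SVP, and every other level here is a single point on those structures. The setting, unless another is named: electronic energy, B3LYP-D3(BJ)/def2-SVP, the gas phase, with a barrier measured from the reactant at its lowest located minimum. How high is the saddle point at the geometry's own level? How high is it at the others?

I begin with the optimised structures themselves, which give a barrier of 1.2 kcal/mol at B3LYP-D3(BJ)/def2-SVP in the gas phase, in electronic energy, above the reactant at its lowest located minimum. I keep those structures and change the basis set. That single point yields a barrier of 0.7 kcal/mol at B3LYP-D3(BJ)/def2-TZVP//B3LYP-D3(BJ)/def2-SVP in the gas phase, in electronic energy, above the reactant at its lowest located minimum. I keep them again and take the remaining level. This last single point brings a barrier of 2.3 kcal/mol at ωB97X-D/def2-TZVP//B3LYP-D3(BJ)/def2-SVP in the gas phase, in electronic energy, above the reactant at its lowest located minimum.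

Now the other end of the path. The new ring and dinitrogen are separate molecules there. What reaction energy goes with each level? I start again from the geometry's own level, with a -58.8 kcal/mol reaction energy at B3LYP-D3(BJ)/def2-SVP in the gas phase, in electronic energy, between the separate, relaxed molecules of the two sides. The single point with the changed basis set brings a -62.4 kcal/mol reaction energy at B3LYP-D3(BJ)/def2-TZVP//B3LYP-D3(BJ)/def2-SVP in the gas phase, in electronic energy, between the separate, relaxed molecules of the two sides. The remaining single point yields a -62.0 kcal/mol reaction energy at ωB97X-D/def2-TZVP//B3LYP-D3(BJ)/def2-SVP in the gas phase, in electronic energy, between the separate, relaxed molecules of the two sides.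

I return to the barriers and set each one against the geometry's own level, in the same order. With B3LYP-D3(BJ)/def2-SVP as the reference, B3LYP-D3(BJ)/def2-TZVP//B3LYP-D3(BJ)/def2-SVP moves the barrier, counted from the reactant at its lowest located minimum, by no more than 0.5 kcal/mol, in electronic energy in the gas phase: the two values count as about the same. With B3LYP-D3(BJ)/def2-SVP as the reference, ωB97X-D/def2-TZVP//B3LYP-D3(BJ)/def2-SVP gives a barrier, counted from the reactant at its lowest located minimum, that is 1.1 kcal/mol higher, in electronic energy in the gas phase.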